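How do I read this step from its structures, and how high is its barrier?

Begin with the groups that the drawing places on the reacting atoms: `C[Se@@:5](=[O:4])[C:2]1([CH2:7]C#N)CCCCCC1>>C[Se:5][OH:4].N#C[CH:7]=[C:2]1CCCCCC1`. As drawn, from left to right, this step is a selenoxide syn elimination.

The reactant, `C[Se@@:5](=[O:4])[C:2]1([CH2:7]C#N)CCCCCC1`, is built on a carbocycle of seven carbons. One ring carbon, C2, bears no hydrogen: beyond its two ring neighbours, it carries the selenium atom Se5 and the carbon C7. Se5 bears a methyl group and is drawn with a double bond to O4. C7 bears the cyano group and two hydrogens, and one of these is H7. H7-C7 breaks and H7-O4 forms. C2-Se5 breaks in the same step, and C7-C2 rises to a double bond. One molecule becomes two. One of them, `C[Se:5][OH:4]`, is new in its oxygen-hydrogen bond: Se5 now bears the methyl group and O4, each through a single bond. The other, `N#C[CH:7]=[C:2]1CCCCCC1`, is the ring with C7 as the double-bonded neighbour of C2, and C7 now bears the cyano group and one hydrogen.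

B3LYP-D3(BJ)/def2-SVP, gas phase, for energies, geometries and harmonic frequencies alike; in this class one molecule passes through the saddle point, and both barriers count from the reactant at its lowest located minimum. At absolute zero the vibrations still hold energy, the zero-point energy; its change up to the saddle point corrects the electronic barrier. In electronic energy the barrier is 11.9 kcal/mol, with zero-point energy 8.7 kcal/mol: this step's correction comes to -3.2 kcal/mol. Over 158 counted steps of the class: a median correction of -3.6 kcal/mol, -3.9 kcal/mol to -3.1 kcal/mol for four in five; this step's correction lies inside that range. The electronic barrier of a further step, lowered by 3.6 kcal/mol, estimates the barrier with zero-point energy; the margin, 0.5 kcal/mol, was enough for at least four in five counted steps. What the median correction gives here, 8.3 kcal/mol, misses the computed 8.7 kcal/mol by 0.4 kcal/mol: inside the margin.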